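Here is the problem as it is set. We are given the step `C/[CH:7]=[CH:2]\[C@@H:8](N)[OH:4]>>C[C@@H:7]([OH:4])/[CH:2]=[CH:8]/N` and asked two things: how high is the barrier above the reactant, and where does the transition state stand between the two sides? The convention for the answer comes next. The saddle point and the energies are the RGD1 data set's: electronic energies at B3LYP-D3/TZVP in the gas phase, each side as the set optimised it. The set assigned the saddle point to this reaction with a trained classifier and reports no path followed from it at a DFT level. Bond orders (Wiberg, IAO basis) and IAO charges are ours, at B3LYP-D3(BJ)/def2-SVP on the set's geometries.

We begin with the drawn structures. In the reactant, O4 is bonded to C8, which also bears the amino group, and the double bond sits between C7 and C2. In the product, O4 is bonded to C7, the carbon that bears the methyl group. So C8-O4 breaks and C7-O4 forms, while C2-C7 drops to a single bond and C8-C2 rises to a double bond. The reacting atoms O4, C8, C2 and C7 form a ring of four atoms at the saddle point.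

What would one say from the structures alone? The forecaster reasoned that a hydroxyl shift of this kind should be costly in itself. It reasoned that the lone pair of the amino group would stabilise positive charge growing on C8, and that this should bring the barrier down. The forecaster pictured an ion-pair-like transition state, so both carbon-oxygen contacts were expected to be long. It thought that the oxygen would stay closer to C7, the terminus with the weaker stabilisation.

Now to the height of the climb, where the calculation finds a barrier above the reactant that comes to 49.7 kcal/mol. The blind forecast of 41.0 kcal/mol for the barrier was 8.7 kcal/mol too low. Between the two sides we have a reaction energy of -1.3 kcal/mol. The way back has a reverse barrier above the product that comes to 51.0 kcal/mol.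

Next, the geometry of the four-atom ring. On the forming contact: the blind forecast of 2.15 Å for C7-O4 at the transition state was 0.16 Å too short. For the bond that breaks, the forecast of 2.30 Å for C8-O4 was 0.06 Å too short, which counts as a hit. As for how far each has come: C7-O4 has made 29% of its change in bond order, and C8-O4 has made 73% of its change in bond order. On average the two forming and breaking bonds stand at 51% of their change in bond order. That leaves the position: the saddle point is central.

The answer: a barrier of 49.7 kcal/mol above the reactant at B3LYP-D3/TZVP; a central transition state.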